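Start with the bonds in this step, where a dithiane ketone carrying an ester and a phenyl group meets an iridium complex: `CCOC(=O)[C@]1([C:4](c2ccccc2)=[O:7])SC[C@@H](N(C)C)CS1.[IrH+:3]<-1<-2<-3<-4<-5([N:5](S(c6ccc(C)cc6)(=O)=O)CC[NH2:6]1)<-[cH]1[cH]2[cH-]3[cH]4[cH]15>>CCOC(=O)[C@]1([C@@H:4](c2ccccc2)[OH:7])SC[C@@H](N(C)C)CS1.[Ir+:3]<-1<-2<-3<-45([NH:6]CC[N:5]5S(=O)(=O)c5ccc(C)cc5)<-[cH]5[cH]4[cH]1[cH]3[cH-]52`. As the drawing has it, C4-H3 and O7-H6 form while Ir3-H3 and N6-H6 break. The step is the reduction of a carbonyl group by an iridium hydride and the amine bound beside it. Arrows mark atoms through which ligands lend electrons to the metal, and arrows from neighbouring carbons stand for one side-on hold. Behind energies and geometries stands a neural network potential named OrbMol v2. What sits on the metal? At the start Ir3 holds cyclopentadienyl and a tosylated ethylenediamine. And the overall charge? The charges drawn on the metal and on its ring cancel, and the complex is neutral. The two molecules lie together as one complex at the start and at the end.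

The forecaster was given the drawing, the kind of step, the method and a note on the starting form, and no number. The forecaster pictured an outer-sphere transfer, concerted but uneven, with H3 reaching C4 first and H6 following to O7 along a hydrogen bond already in place. The forecaster judged C4, beside a quaternary carbon carrying sulfur atoms and an electron-withdrawing ester, a good hydride acceptor, which argued for a lower barrier. It reasoned that crowding at that centre and partly lost phenyl conjugation pushed the other way. The bare cyclopentadienyl ring seemed to offer little hindrance, though as a weaker donor than a fully methylated ring it left the hydride slightly less eager to go. The tosyl group, the forecaster reasoned, made H6 more acidic and stabilised the amido product, with N5 and N6 sharing the metal's electron demand. Weighing all this, the forecaster settled on a modest barrier and a mildly downhill step, especially if the new alcohol stayed hydrogen-bonded to N6. The saddle point was pictured as early to middling, with C4-H3 still long and Ir3-H3 only modestly stretched.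

Turn to the calculation and follow H3. Ir3-H3 runs from 1.60 Å in the first minimum to 2.03 Å in the transition structure. On Ir3-H3 at the transition state the forecaster offered 1.72 Å, which is 0.31 Å too short. At the transition state C4-H3 is 1.20 Å, in the second minimum 1.10 Å. The forecast of 1.60 Å for C4-H3 in the transition state proved 0.40 Å too long. The angle Ir3-H3-C4 measures 147° in the transition state. What does H6 do? N6-H6 passes from 1.02 Å in the first minimum to 1.11 Å in the transition structure. O7-H6 is 0.98 Å in the second minimum. No length is given for O7-H6 at the saddle, where the method is less sure. The angle N6-H6-O7 is 162° at the saddle. How far along is the saddle point? At the transition state the hydride lies nearer to carbon than to the metal but still bridges both, and the proton is on the move. What of the carbonyl? O7-C4 moves from 1.21 Å in the first minimum to 1.32 Å in the transition structure and to 1.40 Å in the second minimum. And the nitrogens on the metal? Ir3-N6 goes from 2.14 Å in the first minimum to 2.10 Å at the transition state and to 1.96 Å in the second minimum. Ir3-N5 goes from 2.09 Å through 2.05 Å in the transition state to 1.99 Å.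

OrbMol v2 imitates ωB97M-V/def2-TZVPD, and a small network trained at this level on like steps corrected the electronic energies. Next come the energies. Values are gas-phase electronic energy, measured from the starting form. This step carries a barrier that comes to 25.3 kcal/mol. The barrier is counted from a single arrangement and conformer of the partners, and a lower one is not ruled out. For the barrier the forecast was 9.0 kcal/mol, 16.3 kcal/mol too low. The step ends 8.5 kcal/mol above its start. The forecast of -3.0 kcal/mol for end minus start proved 11.5 kcal/mol too low. Zero-point energy is not part of the electronic energies, and a hydrogen moves in this step. The remaining steps of the cycle were not computed.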